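`O=[C:6]1[CH2:2][CH2:3][C@@H:1]1OC(F)(F)F`

What sits on the ring of the reactant? C6 bears the carbonyl oxygen. C1, its neighbour, bears one hydrogen and the trifluoromethoxy group, attached through that group's oxygen. C2 and C3 are methylene carbons with nothing else on them. C1 is the one stereocentre of the molecule.

What is the reaction as drawn? It is written in full as `O=[C:6]1[CH2:2][CH2:3][C@@H:1]1OC(F)(F)F>>O=[C:6]=[CH2:2].FC(F)(F)O[CH:1]=[CH2:3]`.

The step drawn here, read from left to right, is a [2+2] cycloreversion of a cyclobutanone to a ketene and an alkene.

How are the ring atoms connected? Going round the ring, C6 is bonded to C2, C2 to C3, C3 to C1, and C1 back to C6. This gives a ring of four carbon atoms, all joined by single bonds. The carbonyl carbon and the carbon that carries the trifluoromethoxy group are therefore directly bonded to each other.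

Which ring bonds are lost? C2-C3 breaks and C1-C6 breaks. These two bonds share no atom. The remaining two ring bonds, C2-C6 and C3-C1, stay in place and link the atoms of the two products.

What changes outside the ring? The carbonyl oxygen stays on C6, and no bond inside the trifluoromethoxy group changes.

What is new in the products? The ring is gone, and one molecule has become two. C2-C6 rises to a double bond, so C6 now bears two double bonds, one to oxygen and one to C2, in the ketene. C3-C1 rises to a double bond, so C1 now carries its hydrogen and the trifluoromethoxy group on an alkene carbon with a methylene end, and it is no longer a stereocentre.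

Gas phase, electronic energies, barriers from the reactant at its lowest located minimum; the geometries come from B3LYP-D3(BJ)/def2-SVP. 53.3 kcal/mol at B3LYP/def2-SVP, 52.3 kcal/mol at B3LYP-D3(BJ)/def2-SVP: this step's barrier moves by -1.0 kcal/mol between the two. The class's own record, 43 steps computed alike: a median move of -0.8 kcal/mol, eight of ten from -1.3 kcal/mol to -0.3 kcal/mol: this step lies inside that span. For a next step of this class computed alike: add the class's median to the barrier at B3LYP/def2-SVP and allow for 0.5 kcal/mol: in eight of ten or more of these steps the sum lay that near the barrier at B3LYP-D3(BJ)/def2-SVP. For this step too the sum came within the allowance: 52.5 kcal/mol, 0.2 kcal/mol from its barrier at B3LYP-D3(BJ)/def2-SVP; taken as it is, the barrier at B3LYP/def2-SVP misses that at B3LYP-D3(BJ)/def2-SVP by 1.0 kcal/mol; this step is one of the 43 steps counted.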